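I start with what is drawn. The reactant is `C=C(N)/[CH:3]=[CH:7]/[NH:8]CO`. C3 and C7 share a double bond. C3 carries a vinyl unit that bears an amino group. C7 carries N8. N8 holds one hydrogen and a hydroxymethyl group. The product is `C=C(N)[C@H:3]1[CH-:7][N@H+:8]1CO`. There C3, C7 and N8 make a ring of three atoms. N8 has a formal positive charge, C7 a formal negative one.

Which bonds must change? N8-C3 forms. C7-C3 drops to a single bond. No bond is cut as drawn.

Now the outlook from the structures alone. The forecaster reasoned that the lone pair on nitrogen is spread into the alkene and would make a poor nucleophile. It reasoned that the attacked carbon, with its aminovinyl group, would be unwilling to take a nucleophile. A small ring should add to the cost. The forecaster thought that separated charges, with nothing to steady the carbanion, would be poorly tolerated without a medium around them. The product was expected to lie high above the reactant, so the transition state should look like the product. The forecaster expected one smooth climb, since only one bond forms and the pi bond should fade along with it. The barrier was expected to be very costly.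

Now I walk the path. I need conventions. For the energies, barriers are counted from the minimum at the reactant end of the path; unless something else is named they are given in electronic energy, in the gas phase, at B3LYP-D3(BJ)/def2-SVP. For the bonds, charges are IAO charges and bond orders are Wiberg bond orders in the IAO basis.

I watch the gap between N8 and C3. The calculation gives a point on the way up: at 21% of the stretch of the path in which the bonds change the electronic energy at B3LYP-D3(BJ)/def2-SVP in the gas phase is 70.5 kcal/mol above the minimum at the reactant end of the path, with N8-C3 at 1.97 Å (bond order 0.25).

Where is the top? The calculation finds that the transition state comes at 58% of the stretch of the path in which the bonds change. On its position: the blind forecast that the transition state would be late holds: judged by how far the bond changes have come, the transition state is late.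

How high is it? The calculation gives a barrier of 80.8 kcal/mol in electronic energy above the minimum at the reactant end of the path at B3LYP-D3(BJ)/def2-SVP in the gas phase. A second level on the same geometry gives a barrier of 79.3 kcal/mol in electronic energy above the minimum at the reactant end of the path at ωB97M-V/def2-TZVP//B3LYP-D3(BJ)/def2-SVP in the gas phase. On the height: the blind forecast of 50.0 kcal/mol for the barrier in electronic energy above the minimum at the reactant end of the path at B3LYP-D3(BJ)/def2-SVP in the gas phase came out 30.8 kcal/mol too low.

Next I look past the top, toward the closed ring. I keep my eye on the same nitrogen-carbon contact. The calculation gives a point near the product end: at 96% of the stretch of the path in which the bonds change the electronic energy at B3LYP-D3(BJ)/def2-SVP in the gas phase is 73.4 kcal/mol above the minimum at the reactant end of the path, with N8-C3 at 1.58 Å (bond order 0.83).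

One question is left. How many stages does the path have? On the shape: the blind forecast that the path would run in one stage holds: the path has a single stage.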